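Take the step as drawn, `N#CC[CH2:6][C:5](=O)[CH:9]=[N+:4]=[N-:7]>>N#CC[CH2:6][CH:9]=[C:5]=O.[N:4]#[N:7]`, and read the groups at the reacting atoms. What stands on C5? A carbonyl oxygen, with C6 on one side and C9 on the other. C9 carries one hydrogen and the diazo group, with a formal positive charge on N4 and a formal negative charge on N7. C6 is a methylene carbon, and its neighbour along the chain bears the cyano group. The step drawn here, read from left to right, is a Wolff rearrangement. What do you find on the product side? Two molecules: a ketene, `N#CC[CH2:6][CH:9]=[C:5]=O`, and dinitrogen, `[N:4]#[N:7]`. Which bond is new? C6-C9 forms. Which bonds are gone? C6-C5 breaks, and C9-N4 breaks, with N4 leaving alongside N7. C5-C9 rises to a double bond, and you now see C5 doubly bonded to both C9 and its oxygen. In dinitrogen, N4 and N7 share a triple bond. A reaction energy is the difference between the separate, relaxed molecules of the two sides; only the level of the energy changes: the geometries are those of B3LYP-D3(BJ)/def2-SVP; all energies are electronic energies in the gas phase. From M06-2X/def2-TZVP to ωB97M-V/def2-TZVP this step's reaction energy goes from -30.9 kcal/mol to -32.3 kcal/mol, a shift of -1.4 kcal/mol. Among the 110 steps counted for this class, the shift has its median at -1.4 kcal/mol; -1.6 kcal/mol to -1.2 kcal/mol holds eight of ten; among those counted, this step lies inside that span. Given a further step of the class, take 1.4 kcal/mol off its reaction energy at M06-2X/def2-TZVP to estimate the one at ωB97M-V/def2-TZVP; the margin is 0.2 kcal/mol, that span's farthest reach from its median; that margin is on the change of level alone. On this step -30.9 kcal/mol less 1.4 kcal/mol gives -32.3 kcal/mol, which is the value computed at ωB97M-V/def2-TZVP to the tenth.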